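We start at the reactant end of the path, with two molecules on the whiteboard, `CN=[N+]=[N-]` and `C=CCC#N`, and the whole step written out beneath them as `C[N:4]=[N+:5]=[N-:8].N#CC[CH:1]=[CH2:3]>>C[N:4]1[N:5]=[N:8][C@@H:1](CC#N)[CH2:3]1`. The step drawn here, read from left to right, is a 1,3-dipolar cycloaddition of an azide to an alkene.

Let us walk along the azide. The methyl group stands on N4, N5 is the middle nitrogen with the formal positive charge, and N8 is the terminal nitrogen with the formal negative charge. Now the alkene. C1 carries the cyanomethyl group, and C3 is the bare methylene end, joined to C1 by the double bond.

On the right of the board we draw the new connections. N4-C3 forms, and N8-C1 forms, so two bonds form in this step. The product as drawn holds a five-membered ring with three nitrogens and two carbons in it. C3-C1 drops to a single bond, and N4-N5 drops to a single bond. N5-N8 is drawn double on both sides of the arrow. The methyl group and the cyanomethyl group stay outside the ring as drawn.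

We need two conventions for what comes next. For the energies, here the level is B3LYP-D3(BJ)/def2-SVP in the gas phase, energies are told in electronic energy and a barrier is measured from the complex of the two partners, save where something else is named. For the bonds, the charges are IAO charges and the bond orders are of Wiberg's kind, in the IAO basis.

With those on the board, we put our eyes on N4-C3 and N8-C1. In the calculation, once 1% of the stretch of the path in which the bonds change lies behind, the electronic energy at B3LYP-D3(BJ)/def2-SVP in the gas phase has come to 7.6 kcal/mol above the complex of the two partners; N4-C3 measures 2.54 Å (bond order 0.06), N8-C1 measures 2.63 Å (0.05).

Where does the transition state lie? 45% of the stretch of the path in which the bonds change lies before the transition state. How high does the energy stand there? The calculation gives a barrier that comes to 18.6 kcal/mol above the complex of the two partners, in electronic energy at B3LYP-D3(BJ)/def2-SVP in the gas phase. Beside it stands a barrier that comes to 22.3 kcal/mol above the complex of the two partners, in electronic energy at ωB97M-V/def2-TZVP//B3LYP-D3(BJ)/def2-SVP in the gas phase.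

How far have the bond changes come at that saddle point? Judged by how far the bond changes have come at the transition state, 36% on average (under 40% early, over 60% late), the transition state is early; the per cent of the stretch says where it lies on the way, which is another measure.

Do N4-C3 and N8-C1 change together or one after the other? Along the path N4-C3 and N8-C1 change together. And where does each of the two reach its midpoint? N4-C3 is half changed at 54% of the stretch of the path in which the bonds change, and N8-C1 is half changed at 55% of that stretch. The path has a single stage.

We return to N4-C3 and N8-C1 on the product side of the saddle point. The computed path tells us that once 74% of the stretch of the path in which the bonds change lies behind, the electronic energy at B3LYP-D3(BJ)/def2-SVP in the gas phase has come to 5.9 kcal/mol above the complex of the two partners; N4-C3 measures 1.79 Å (bond order 0.74), N8-C1 measures 1.86 Å (0.72). From the point at 74% of that stretch the energy has 28.2 kcal/mol yet to fall to the minimum at the product end of the path. The computed step carries a -22.3 kcal/mol reaction energy between the minima at the two ends of the path, in electronic energy at B3LYP-D3(BJ)/def2-SVP in the gas phase.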